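In `CC(=O)Oc1cccc([C:9]#[N+:8][S-:1])c1.Br[C:4]#[CH:7]>>CC(=O)Oc1cccc(-[c:9]2[n:8][s:1][c:4](Br)[cH:7]2)c1` the bonds to make are C9-C7 and S1-C4, and no bond has to break outright. Two building blocks stand on the left. One is `CC(=O)Oc1cccc([C:9]#[N+:8][S-:1])c1`. Its reacting end is a chain of three atoms: C9 is triple-bonded to N8, and N8 is bonded to S1. As drawn, N8 carries a formal plus charge and S1 a formal minus charge. The other is `Br[C:4]#[CH:7]`, a two-carbon alkyne with a triple bond between C4 and C7. C4 carries bromine and C7 carries hydrogen. On the right stands `CC(=O)Oc1cccc(-[c:9]2[n:8][s:1][c:4](Br)[cH:7]2)c1`, a single molecule with no formal charges, and its new heterocycle is a five-membered ring with sulfur and nitrogen bonded to each other.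

As drawn, from left to right, this step is a 1,3-dipolar cycloaddition of a nitrile sulfide to an alkyne.

Now the bookkeeping, atom by atom, the way I check any ring closure on a drawing. C9-C7 forms as a new bond, joining the carbon that carries the benzene ring to the alkyne carbon that carries hydrogen. S1-C4 forms as a new bond, joining the sulfur to the alkyne carbon that carries bromine. Going round the product ring, S1 is bonded to N8, N8 to C9, C9 to C7, C7 to C4, and C4 back to S1. C9-N8 is drawn as a triple bond on the left and as a ring bond on the right. C7-C4 makes the same change of drawing, from triple bond to ring bond.

Next, what the reacting atoms bear. C9 carries the benzene ring, and that ring stays attached to it. The same benzene ring holds an ester group, an acetate joined through its oxygen, and one ring carbon lies between the carbon bearing that oxygen and the carbon bearing C9. The ester group stands on no reacting atom and comes through the step unchanged. Bromine stays on C4, right next to S1 in the product, and hydrogen stays on C7, right next to C9. N8 and S1 carry no substituents.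

A bond's progress is the share made of its change in Wiberg bond order from end to end of the path; the energies, electronic, in the gas phase, at B3LYP-D3(BJ)/def2-SVP, count from the complex of the two partners.

15.8 kcal/mol up to the saddle point, -76.3 kcal/mol from end to end of the path.

At the saddle point C9-C7 measures 2.32 Å (bond order 0.22) and S1-C4 measures 2.77 Å (bond order 0.20).

The 205 steps of its class, computed alike, have a median of 18% for how far the two forming bonds have come at the saddle point, and eight of ten lie between 16% and 20%; here it is 18% on the mean: this step lies inside that span.

Up to a reaction energy of -75.4 kcal/mol, their median, these steps make up the more downhill half, with saddle points at a median of 17%; the other half at 19%: in this class the bonds have come less far at the saddle points of the more downhill steps; this step is of the more downhill half.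

Three classes, computed alike and ordered by their median reaction energies, each with that median and, behind it, the median of how far the bonds have come at its saddle points: this step's own class, 205 steps: -75.4 kcal/mol, 18%; 342 steps of the kind a [2+2] cycloaddition of a ketene with a carbonyl compound to a beta-lactone: -30.7 kcal/mol, 34%; 71 steps of the kind a 1,3-dipolar cycloaddition of nitrous oxide to an alkene: +0.9 kcal/mol, 42%.

In this step's class the bonds have come within 2 points of the class's median in eight of ten or more of the steps: so much to allow for on a next step of the class; less far the more downhill that next step is. At the more reliable ωB97M-V/def2-TZVP the median reaction energy for the 1,3-dipolar cycloaddition of nitrous oxide to an alkene would be about -5 kcal/mol in place of +0.9 kcal/mol, so over half of the steps counted for it are downhill, not uphill.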